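The formyl member: `O=C[C:5]([CH:3]=[CH2:1])=[CH2:2].C[C:9](c1ccccc1)=[S:7]>>C[C@:9]1(c2ccccc2)[CH2:1][CH:3]=[C:5](C=O)[CH2:2][S:7]1`

The cyano member: `N#C[C:5]([CH:3]=[CH2:1])=[CH2:2].C[C:9](c1ccccc1)=[S:7]>>C[C@@:9]1(c2ccccc2)[CH2:1][CH:3]=[C:5](C#N)[CH2:2][S:7]1`

Read from left to right, both reactions drawn here are of one class: each is a hetero-Diels-Alder reaction of a diene with a thiocarbonyl compound.

Same in both: the thioketone partner and the bond changes. In the thioketone, C9 is double-bonded to S7 and also carries a methyl group and a phenyl ring. The other molecule is a butadiene with its chain running C1, C3, C5, C2: double bonds at C1-C3 and C5-C2, and a single bond at C3-C5 between them. C1 and C2 are its two methylene ends. Two bonds form in each reaction: C1-C9 and C2-S7. The drawing breaks no bond outright. C1-C3 drops to a single bond, C5-C2 drops to a single bond, C9-S7 drops to a single bond, and C3-C5 rises to a double bond.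

The one change between the reactions is the group on C5: a formyl group in the formyl member, a cyano group in the cyano member. C5 is an inner carbon of the diene and takes neither new bond. It sits right next to C2, the atom that bonds to S7, and two bonds from C1, the atom that bonds to C9. Each product is a six-membered ring of S7, C2, C5, C3, C1 and C9, with its double bond at C3-C5. The formyl or cyano group stays on C5, and C9 is now a stereocentre bearing the methyl group and the phenyl ring.

Which barrier is the lower is said only for gaps over 1.0 kcal/mol; one set of geometries, from B3LYP-D3(BJ)/def2-SVP, serves both levels; the zero of both barriers is the separated molecules; electronic energy and the gas phase apply to every barrier here.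

At M06-2X/def2-TZVP, the formyl member has a barrier of 9.0 kcal/mol and the cyano member one of 11.5 kcal/mol; the gap is 2.5 kcal/mol, and the lower barrier is the formyl member's.

The formyl member comes to a barrier of 10.6 kcal/mol at ωB97M-V/def2-TZVP, the cyano member to one of 13.2 kcal/mol: the two lie 2.6 kcal/mol apart, and the formyl member has the lower barrier.

Set against M06-2X/def2-TZVP, ωB97M-V/def2-TZVP moves the formyl member's barrier by +1.6 kcal/mol and the cyano member's by +1.7 kcal/mol: the gap (the cyano member's barrier less the formyl member's) goes from +2.5 kcal/mol to +2.6 kcal/mol and so moves by 0.1 kcal/mol.

Among 31 counted pairs that 52 reactions of the class form, a single barrier moves by a median of 0.7 kcal/mol, the gap of a pair by a median of 0.1 kcal/mol, signs left aside; eight of ten gaps stay within 0.2 kcal/mol; of the 16 pairs with a called gap at M06-2X/def2-TZVP the order is the same at ωB97M-V/def2-TZVP for 14, the other way round for none and too close to call for 2; this pair is among those counted.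

When a further pair of the class is taken up, the gap at ωB97M-V/def2-TZVP is usually found within 0.2 kcal/mol of the gap at M06-2X/def2-TZVP; a single barrier is another matter: its median move, 0.7 kcal/mol, is at least twice the gap's, 0.1 kcal/mol; these numbers leave aside how near either level comes to the truth.

Here the gap moves by 0.1 kcal/mol, which is within the allowance of 0.2 kcal/mol; the formyl member has the lower barrier at M06-2X/def2-TZVP and at ωB97M-V/def2-TZVP alike: the order holds.

How often such an estimate holds was counted on some computed cases of the class; for further cases it may hold less often.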